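`C[N-:3][N+:4]#[C:8]c1ccc(F)cc1.C=[C:1]=[CH2:7]`

Five atoms make up the ring in which the bonds change: N3, N4 and C8 of one reactant, C1 and C7 of the other. The first reactant is `C[N-:3][N+:4]#[C:8]c1ccc(F)cc1`. Its three-atom chain runs from N3, which carries a methyl group and a formal negative charge, through N4, which carries a formal positive charge, to C8, joined to N4 by a triple bond as drawn. C8 carries a phenyl ring with a fluorine atom at the ring position opposite the point of attachment. The second reactant is allene, `C=[C:1]=[CH2:7]`, three carbons in a row joined by two double bonds. C1 is the central carbon, C7 is one of the two methylene ends, and the other methylene end carries no label. Only hydrogen sits on the carbons of the allene, so every substituent in the reaction comes from the first reactant.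

Two bonds form: the new bond C8-C1 joins the carbon bearing the fluorinated phenyl ring to the central allene carbon, and the new bond N3-C7 joins the methylated nitrogen to the methylene end. C8-N4 drops to a double bond, and C1-C7 drops to a single bond.

The product is `C=[C:1]1[C:8](c2ccc(F)cc2)=[N:4][N:3](C)[CH2:7]1`, a five-membered ring with two adjacent nitrogen atoms. Going round it, the ring runs C1, C8, N4, N3, C7 and back to C1. The fluorinated phenyl ring stays on C8, now a ring carbon, and the methyl group stays on N3, now a ring nitrogen. C7 is a ring methylene with two hydrogens. C1 carries the unlabelled methylene end outside the ring, through the second double bond of the allene, which stands in the product as drawn in the reactant. Every atom of the drawn product is formally neutral.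

A card of this reaction's class is counted over 33 reactions that we have computed ourselves, each with a path that joins its two ends; each is, as drawn, a 1,3-dipolar cycloaddition of a nitrile imine to an alkene; all of them are computed here along the path that bonds the substituted carbon of the alkene to the carbon end of the dipole, and pair a nitrile imine with a 1,1-disubstituted alkene, allene, a doubly activated cyclic alkene or a doubly activated open-chain alkene. A barrier counts from the separated molecules; all energies are electronic, at ωB97M-V/def2-TZVP//B3LYP-D3(BJ)/def2-SVP in the gas phase. On the card the middle eight tenths of the barriers run from 3.4 kcal/mol to 11.7 kcal/mol, around a median of 7.8 kcal/mol. As an estimate for a member left out, the median of the others has a mean absolute error of 3.2 kcal/mol; for 39% of the members it lies within two kcal/mol. Left out in its turn, this reaction is given 7.7 kcal/mol. The calculation gives a barrier of 9.4 kcal/mol. Against the card's middle eight tenths this barrier lies inside the span. The estimate is 1.7 kcal/mol too low; this miss is smaller than the card's mean error, 3.2 kcal/mol. At the saddle point, for C8-C1 eight of ten of the card's reactions have 2.29 Å to 2.45 Å, the card estimates 2.35 Å, and the calculation gives 2.33 Å; for N3-C7 eight of ten of the card's reactions have 2.18 Å to 2.43 Å, the card estimates 2.36 Å, and the calculation gives 2.45 Å. Judged by how far the bond changes have come, the transition state is early.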